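On the diene `[CH2:7]=[CH:8]/[CH:5]=[CH:1]/C`, a methyl group stands on the end carbon C1, and the other end, C7, is a bare methylene. The inner carbons C5 and C8 each carry one hydrogen. In the partner `[CH2:6]=[C:9]1CC(=O)OC1=O`, the double bond lies outside a five-membered ring. Its outer carbon C6 is a bare methylene, and C9 is a ring atom joined to a ring carbonyl group on one side and a ring methylene on the other. The ring closes through an oxygen between two carbonyl groups, an anhydride.

Which bonds can form? Each end of the diene must find one end of the partner's double bond, and that allows two pairings. In the ortho paths C7-C6 and C1-C9 form, as in the exo ortho path, `C/[CH:1]=[CH:5]/[CH:8]=[CH2:7].O=C1C[C:9](=[CH2:6])C(=O)O1>>C[C@@H:1]1[CH:5]=[CH:8][CH2:7][CH2:6][C@:9]12CC(=O)OC2=O`. In the meta paths C7-C9 and C1-C6 form, as in the exo meta path, `C/[CH:1]=[CH:5]/[CH:8]=[CH2:7].O=C1C[C:9](=[CH2:6])C(=O)O1>>C[C@H:1]1[CH:5]=[CH:8][CH2:7][C@@:9]2(CC(=O)OC2=O)[CH2:6]1`. Either way the reacting atoms form a ring of six atoms at the transition state. C8-C5 rises to a double bond, and C7-C8, C5-C1 and C9-C6 drop to a single bond. Each pairing comes in an exo and an endo form, which gives four paths from the same two molecules.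

Which of the four should have the lowest barrier? The forecaster reasoned that the methyl group on C1 would push electron density along the diene and make C7 the most nucleophilic carbon. It reasoned that the carbonyl group on C9 would withdraw density and make C6 the most electrophilic site. The forecaster expected that pairing C7 with C6 would be the best match, and that both meta transition states would lie above both ortho ones. The forecaster argued that endo should be favoured in each pairing because the carbonyl group would make contact with the diene. That contact was thought to be lost in the exo arrangement. The forecaster expected that the barriers would rise from endo ortho through exo ortho and endo meta to exo meta.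

The level is ωB97M-V/def2-TZVP//B3LYP-D3(BJ)/def2-SVP in the gas phase and the energies are given in electronic energy, unless something else is named; a barrier is counted from the separated molecules. As to the four paths, the blind forecast that the barriers would rise in the order the endo ortho path, the exo ortho path, the endo meta path and the exo meta path holds as far as the calculation tells them apart: in rising order of the barrier in electronic energy above the separated molecules at ωB97M-V/def2-TZVP//B3LYP-D3(BJ)/def2-SVP in the gas phase: the exo ortho path, 14.9 kcal/mol, and the endo ortho path, 15.0 kcal/mol, about the same; the exo meta path, 16.3 kcal/mol, and the endo meta path, 16.6 kcal/mol, about the same.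

Does one ortho path stand apart from the other? The barrier in electronic energy above the separated molecules at ωB97M-V/def2-TZVP//B3LYP-D3(BJ)/def2-SVP in the gas phase of the exo ortho path and that of the endo ortho path lie 0.1 kcal/mol apart, which counts as about the same. The exo ortho path and the endo ortho path lie too close to name a winner.

How do the two pairings compare? Among the exo paths, the barrier in electronic energy above the separated molecules at ωB97M-V/def2-TZVP//B3LYP-D3(BJ)/def2-SVP in the gas phase of the exo ortho path lies 1.4 kcal/mol below that of the exo meta path. For the endo meta path, the barrier in electronic energy above the separated molecules at ωB97M-V/def2-TZVP//B3LYP-D3(BJ)/def2-SVP in the gas phase of the endo meta path lies 1.7 kcal/mol above that of the exo ortho path. The series as a whole shows a range of 1.7 kcal/mol between the lowest and the highest value of the barrier in electronic energy above the separated molecules at ωB97M-V/def2-TZVP//B3LYP-D3(BJ)/def2-SVP in the gas phase in the series.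

What do the transition states look like? Bond orders are Wiberg bond orders in the IAO basis, at B3LYP-D3(BJ)/def2-SVP. The transition state is early in all four paths.

On the ortho side, how far have C7-C6 and C1-C9 come? The endo ortho saddle point shows lengths of 2.04 Å for C7-C6 and 2.62 Å for C1-C9 at the transition state of the endo ortho path. There, C7-C6 has covered 48% of the way to its product bond order, while C1-C9 has covered 21% of the way to its product bond order. The exo ortho saddle point has lengths of 2.02 Å for C7-C6 and 2.64 Å for C1-C9 at the transition state of the exo ortho path. In this structure, C7-C6 has covered 48% of the way to its product bond order, and C1-C9 has covered 21% of the way to its product bond order. C7-C6 is further along than C1-C9 at the transition state of the exo ortho path, and at the transition state of the endo ortho path, C1-C9 is less advanced than C7-C6.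

On the meta side, the bonds in question are C7-C9 and C1-C6. The exo meta saddle point shows lengths of 2.43 Å for C7-C9 and 2.10 Å for C1-C6 at the transition state of the exo meta path. There, C7-C9 has covered 28% of the way to its product bond order, while C1-C6 has covered 44% of the way to its product bond order. The endo meta saddle point has lengths of 2.44 Å for C7-C9 and 2.10 Å for C1-C6 at the transition state of the endo meta path. In this structure, C7-C9 has covered 26% of the way to its product bond order, and C1-C6 has covered 44% of the way to its product bond order. C1-C6 is further along than C7-C9 at the transition state of the exo meta path, and C1-C6 is further along than C7-C9 at the transition state of the endo meta path.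

And the products, set against the starting molecules? In rising order of the reaction energy in electronic energy between the separate, relaxed molecules of the two sides at ωB97M-V/def2-TZVP//B3LYP-D3(BJ)/def2-SVP in the gas phase: the exo ortho path, -46.6 kcal/mol, and the endo meta path, -46.5 kcal/mol, about the same; the exo meta path, -45.0 kcal/mol, and the endo ortho path, -44.9 kcal/mol, about the same.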